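Look at what the forecaster had in front of it: the structures, the bonds that change, the level, the medium and the question asked. It could see no number of the calculation, so you should put yourself in the same position. Here is the step as drawn: `N(/c1cc(ccc1/[NH+:9]=[C:8](/c1ccc(F)cc1)C)C)=N\c1cc(C)ccc1.[cH:1]1cc[nH:3][c:2]1C.c1cc(OP(Oc2ccccc2)(=O)[O-])ccc1>>c1cc([C@:8]([C@@H:1]2[C:2](C)=[NH+:3]C=C2)([NH:9]c2c(/N=N/c3cccc(c3)C)cc(cc2)C)C)ccc1F.O(c1ccccc1)P(=O)([O-])Oc1ccccc1`

The drawing shows an addition of an indole or pyrrole to an iminium ion, with a phosphate beside both.

What can you read off the drawing? In the reactants, C8 is the iminium carbon of the substrate, and it carries a methyl group and the fluorophenyl ring. On the pyrrole ring, C1 is the ring carbon beside C2, and C2 bears the methyl group and is bonded to N3. Between the reactants and the product, the C8-C1 bond forms. C8-N9 becomes single, and N9 is a neutral amine nitrogen in the product. C1-C2 becomes a single bond, C2-N3 becomes double, and the positive charge is drawn on N3. The diphenyl phosphate is drawn unchanged on both sides.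

How hard should this step be? The forecaster reasoned that the phosphate anion would pair with the iminium hydrogen and make C8 a weaker electrophile. The forecaster pictured charge shifting toward the pyrrole ring with the anion following it, and it expected that separation to cost energy. The forecaster judged the pyrrole a strong nucleophile whose methyl group should help at C2. The forecaster inferred a barrier from the balance of these effects.

And the new bond? The forecaster expected the step to be uphill, so it judged that the transition state would be fairly late. It also expected C8-C1 to remain longer there than a normal bond.

Now you can turn to the calculation. The origin of the energies and geometries is a neural network potential named OrbMol v2. Throughout, gas-phase electronic energy is meant, measured from the minimum on the reactant side, unless noted; at the start of the path the molecules lie together as a single complex.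

How high is the climb? The calculation arrives at a barrier that comes to 23.9 kcal/mol. The blind forecast of 15.0 kcal/mol for the barrier came out 8.9 kcal/mol too low. For the step as a whole, next comes a reaction energy of 19.1 kcal/mol from the first minimum to the last, with the products still together as an ion pair. The path began from a single initial conformer.

What do the bonds look like at the top of the climb? Bond orders are Wiberg's, by GFN2-xTB. The saddle point has a C8-C1 bond order of 0.46 at the saddle point, with a C8-N9 bond order of 1.25. On the pyrrole side, the same structure has a C1-C2 bond order of 1.20 and a C2-N3 bond order of 1.44.

How long is the new bond? The optimised structures show C8-C1 at 1.61 Å at the product end of the path and a C8-C1 distance of 1.98 Å at the saddle. The forecast of 2.10 Å for C8-C1 came out 0.12 Å too long. The potential was trained to match ωB97M-V/def2-TZVPD. A correction fitted to DFT on related steps raised the energy of the saddle point by four tenths of a kcal/mol.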